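`FC(F)(F)c1c[n:2][c:7]([N:4]=[N+:5]=[N-:6])s1>>FC(F)(F)c1c[n:2]2[n:6][n:5][n:4][c:7]2s1`

`Fc1c[n:2][c:7]([N:4]=[N+:5]=[N-:6])s1>>Fc1c[n:2]2[n:6][n:5][n:4][c:7]2s1`

Each of the two reactions drawn here, read from left to right, is an azide-tetrazole ring closure.

The two structures differ in one group: the trifluoromethyl member has a trifluoromethyl group where the fluoro member has a single fluorine atom. Each starting molecule is a thiazole, a five-membered ring of sulfur, N2, C7 and two other carbons, with an azide group on C7. The azide is a chain of three nitrogens, N4, N5 and N6, joined to C7 through N4, with a formal plus charge on N5 and a formal minus charge on N6. The varied group stands on the ring carbon that is bonded to sulfur and is not C7. That carbon is not a reacting atom and has no bond to one: the sulfur lies between it and C7, and a ring carbon bearing hydrogen lies between it and N2. In both reactions N2-N6 forms, and no bond breaks as drawn. C7-N2 and N4-N5 drop to single bonds, and C7-N4 rises to a double bond. N2, N6, N5, N4 and C7 make up a new five-membered ring, which shares the C7-N2 bond with the sulfur ring. Each product is a neutral fused system of two five-membered rings, a tetrazole on a thiazole, with no formal charges, and it still carries its trifluoromethyl group or fluorine atom.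

No structure is optimised anew in the solvent model: the geometries are the gas-phase ones; the numbers compared are electronic energies at B3LYP-D3(BJ)/def2-SVP; a barrier means, for both members, the height above the reactant at its lowest located minimum; a gap is called only where it is larger than 1.0 kcal/mol.

In the gas phase one finds a barrier of 25.1 kcal/mol for the trifluoromethyl member and of 23.9 kcal/mol for the fluoro member; between the two lies a gap of 1.2 kcal/mol, the fluoro member being the lower.

The barriers in a conductor-like polarizable continuum model of acetonitrile are 24.4 kcal/mol for the trifluoromethyl member and 23.0 kcal/mol for the fluoro member, a gap of 1.4 kcal/mol with the fluoro member as the lower.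

The barriers move by -0.7 kcal/mol for the trifluoromethyl member and by -0.9 kcal/mol for the fluoro member between the gas phase and the conductor-like model of acetonitrile; taken as the fluoro member's barrier less the trifluoromethyl member's, the gap is -1.2 kcal/mol in the gas phase and -1.4 kcal/mol in the conductor-like model of acetonitrile, a move of 0.2 kcal/mol.

Across 424 counted pairs of 368 reactions in this class, a barrier's move has a median size of 1.0 kcal/mol, a gap's move one of 0.3 kcal/mol, and eight of ten gaps move by no more than 0.5 kcal/mol; the order that is called in the gas phase, in 82 pairs, stands in the conductor-like model of acetonitrile in 59, is turned round in none and is too close to call in 23; this pair is one of those counted.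

With a further pair of the class in view, what the gap is in the gas phase serves as the estimate in the conductor-like model of acetonitrile, and eight of ten stay within 0.5 kcal/mol of that; against a gap's 0.3 kcal/mol, a barrier's own median move is 1.0 kcal/mol: twice as much or more; these numbers are on the change of medium alone, not on how true the continuum model is.

For this pair the gap's move is 0.2 kcal/mol: within the 0.5 kcal/mol that covers eight cases of ten; and the order stands: the lower barrier is the fluoro member's in the gas phase and in the conductor-like model of acetonitrile.

How often such an estimate holds was counted on some computed cases of the class; for further cases it may hold less often.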